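Start with what sits on the atoms you care about in `C[CH:2]=[CH2:6].N=[C:3]=[O:4]>>[H]/N=[C:3]1/[O:4][CH:2](C)[CH2:6]1`. C2 carries a methyl group, and C6 is a bare methylene end, joined to C2 by the double bond. C3 is the central carbon of the cumulene: it has O4 on one side and, on the other, a nitrogen with its hydrogen. O4 carries nothing else.

Now look across the arrow. What is new on the right? C6-C3 forms and C2-O4 forms, so a four-membered ring closes, made of C2, O4, C3 and C6. C2-C6 drops to a single bond, and C3-O4 drops to a single bond. Two bonds form and none breaks. Which end of the alkene goes where? The methylene end C6 goes to the carbon, and C2, with its methyl group, goes to the oxygen. The nitrogen stays outside the ring, double-bonded to C3.

What would you make of that with structures alone? Here is what a forecaster reasoned. The alkene should give up its pi bond and the cumulene one of its two pi systems, so the forecaster expected a costly climb. The forecaster reasoned that C3 would be the electrophilic site and C6 the nucleophilic end of the alkene. It reasoned that the methyl group would let C2 carry a growing positive charge. The forecaster concluded that C6-C3 would change before C2-O4. It pictured O4 swinging in later to quench the charge at C2. The forecaster expected a central transition state, with the pi bond of the alkene largely spent at the saddle. It reasoned that the late arrival of O4 would split the path into two stages through a single transition state. The second stage would be a zwitterion-like collapse to the ring.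

Now follow the path from the reactant end, and first agree on your terms. Energies are given in electronic energy at B3LYP-D3(BJ)/def2-SVP in the gas phase, unless something else is named, and a barrier is counted from the complex of the two partners. Also, by bond order is meant the Wiberg bond order in the IAO basis. You have two contacts to watch, each joining an atom of the alkene to an atom of the cumulene: C6-C3 and C2-O4. Keep your finger on those two distances and on the bond orders beside them. At 3% of the stretch of the path in which the bonds change the electronic energy at B3LYP-D3(BJ)/def2-SVP in the gas phase is 25.5 kcal/mol above the complex of the two partners, with C6-C3 at 2.24 Å (bond order 0.09), C2-O4 at 2.37 Å (0.02).

So how high is the top of the climb? The climb comes out as a 52.3 kcal/mol barrier in electronic energy above the complex of the two partners at B3LYP-D3(BJ)/def2-SVP in the gas phase. Beside it stands a 54.0 kcal/mol barrier in electronic energy above the complex of the two partners at ωB97M-V/def2-TZVP//B3LYP-D3(BJ)/def2-SVP in the gas phase. The blind forecast of 38.0 kcal/mol for the barrier in electronic energy above the complex of the two partners at B3LYP-D3(BJ)/def2-SVP in the gas phase came out 14.3 kcal/mol too low.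

Where does that top lie along the path? The transition state comes at 47% of the stretch of the path in which the bonds change. Now the position of the saddle, judged by the bonds. The blind forecast that the transition state would be central does not hold: judged by how far the bond changes have come, the transition state is early.

And the two new bonds: do they change together, or one after the other? Take each in turn. C6-C3 reaches half of its change at 43% of the stretch of the path in which the bonds change, and C2-O4 reaches half of its change at 59% of that stretch. At the saddle itself, at the transition state, C6-C3 is further along than C2-O4. Next, the sequence. The blind forecast that C6-C3 would change before C2-O4 along the path has the numbers leaning in its favour: they put C6-C3 ahead, though not by enough on every measure for a firm call. What of the shape of the path as a whole? The forecast that the path would run in two stages does not hold: along the path the bonds change in one stage.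

Now go past the saddle and look once more at the same two contacts, C6-C3 and C2-O4, with the energy beside them. At 74% of the stretch of the path in which the bonds change the electronic energy at B3LYP-D3(BJ)/def2-SVP in the gas phase is 36.5 kcal/mol above the complex of the two partners, with C6-C3 at 1.60 Å (bond order 0.89), C2-O4 at 1.92 Å (0.66). The point at 74% of that stretch is not the path's end: its energy stands 29.4 kcal/mol above the minimum at the product end of the path. The calculation finds a reaction energy in electronic energy between the minima at the two ends of the path at B3LYP-D3(BJ)/def2-SVP in the gas phase that comes to 7.1 kcal/mol.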